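I start with the reactant, `OC[C@@H:5]([O:9][CH:7]=[CH2:8])[CH:1]=[CH2:2]`. C5 bears a hydroxymethyl group, the ether oxygen O9 and the vinyl group that begins at C1. O9 carries a second vinyl group, C7 and C8. The product is `OC/[CH:5]=[CH:1]\[CH2:2][CH2:8][CH:7]=[O:9]`, an aldehyde with an internal alkene. I map the change. C8-C2 forms. O9-C5 breaks. C7-O9 rises to a double bond, and so does C5-C1. C8-C7 drops to a single bond, and so does C1-C2. The reacting atoms form a ring of six atoms at the transition state, a chair.

What would one say about the height before any number? The forecaster reasoned that the cis alkene of the product would force the hydroxymethyl group into a pseudo-axial place in the chair. It reasoned that this should put the barrier above that of an unsubstituted allyl vinyl ether. It thought that the hydroxyl hydrogen could lean on O9 and should steady the negative charge growing there, which would partly offset the axial cost. For the reaction energy, the forecaster expected a release from the new carbonyl and from the alkene moving to an internal position. It thought that the cis geometry would take some of this back.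

Now I need a convention: barriers are counted from the reactant at its lowest located minimum; unless something else is named they are given in electronic energy, in the gas phase, at ωB97M-V/def2-TZVP//B3LYP-D3(BJ)/def2-SVP. For this saddle point I get a barrier in electronic energy above the reactant at its lowest located minimum at ωB97M-V/def2-TZVP//B3LYP-D3(BJ)/def2-SVP in the gas phase that comes to 31.8 kcal/mol. On the height, the blind forecast of 28.0 kcal/mol for the barrier in electronic energy above the reactant at its lowest located minimum at ωB97M-V/def2-TZVP//B3LYP-D3(BJ)/def2-SVP in the gas phase lies 3.8 kcal/mol under the calculated value.

I go through the kinds of energy. Zero-point energy is the vibrational energy that a molecule keeps even in its lowest vibrational state. With it included, I find a barrier in electronic energy with zero-point energy above the reactant at its lowest located minimum at ωB97M-V/def2-TZVP//B3LYP-D3(BJ)/def2-SVP in the gas phase that comes to 30.9 kcal/mol. Next the enthalpy: going from electronic energy to enthalpy at B3LYP-D3(BJ)/def2-SVP in the gas phase lowers the barrier, counted from the reactant at its lowest located minimum, by 1.5 kcal/mol. Then comes a barrier in free energy (harmonic, 1 atm) above the reactant at its lowest located minimum at ωB97M-V/def2-TZVP//B3LYP-D3(BJ)/def2-SVP in the gas phase that comes to 32.0 kcal/mol. I change the treatment of the low modes and arrive at a barrier in free energy (low modes after Grimme, 1 atm) above the reactant at its lowest located minimum at ωB97M-V/def2-TZVP//B3LYP-D3(BJ)/def2-SVP in the gas phase that comes to 31.7 kcal/mol. The standard state is next, and it leaves me with a barrier in free energy (low modes after Grimme, 1 M) above the reactant at its lowest located minimum at ωB97M-V/def2-TZVP//B3LYP-D3(BJ)/def2-SVP in the gas phase that comes to 31.7 kcal/mol.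

From where do I count? A second starting point is the minimum where the path itself ends on the reactant side, and it yields a barrier in electronic energy above the minimum at the reactant end of the path at ωB97M-V/def2-TZVP//B3LYP-D3(BJ)/def2-SVP in the gas phase that comes to 28.7 kcal/mol.

That leaves the energy of the whole step. The blind forecast of -19.0 kcal/mol for the reaction energy in electronic energy between the separate, relaxed molecules of the two sides at ωB97M-V/def2-TZVP//B3LYP-D3(BJ)/def2-SVP in the gas phase lies 2.3 kcal/mol under the calculated value.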